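Let us start with what is drawn. The reactant `[CH2:1]=[CH:6][CH2:10][O:7][c:8]1cc[cH:2][c:11](-c2cccnc2)[cH:4]1` is a benzene ring that carries an allyloxy group on C8 and a pyridyl ring on C11. Between these two carbons sits C4, which bears only a hydrogen. O7 links C8 to the methylene carbon C10, and the allyl chain runs on through C6 to the terminal carbon C1. In the product `[CH2:10]=[CH:6][CH2:1][C@H:4]1[C:8](=[O:7])C=C[CH:2]=[C:11]1c1cccnc1` the allyl chain hangs on C4 by its other end. C4-C1 forms and O7-C10 breaks. C8-O7 rises to a double bond, and so we draw a ketone where the ether stood. In the chain, C10-C6 rises to a double bond while C6-C1 drops to a single bond. Six of the labelled atoms make up the ring at the saddle point, in a boat shape, and a bond that changes lies outside that ring.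

Before any number goes on the board, what would one say from the structures alone? The forecaster reasoned that the ring gives up its cyclic conjugation in this step, and it reasoned that no later tautomerisation belongs to the step. The forecaster judged that the new carbonyl and the new carbon-carbon bond should roughly pay for that loss. It thought that the pyridyl group would add some stabilisation through conjugation with the diene, so a mildly downhill step was expected. For the climb, the forecaster argued that aryl ethers should already have high barriers, since the ring would begin to lose its conjugation at the saddle point. The boat was expected to cost extra against a chair. The forecaster thought that the pyridyl neighbour of C4 would get in the way of the incoming allyl end and would make C4 a poorer nucleophile, and it expected both to push the barrier up.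

Now we need a convention: the level is ωB97M-V/def2-TZVP//B3LYP-D3(BJ)/def2-SVP in the gas phase and the energies are given in electronic energy, unless something else is named; a barrier is counted from the reactant at its lowest located minimum. For our saddle point the calculation gives a 44.5 kcal/mol barrier in electronic energy above the reactant at its lowest located minimum at ωB97M-V/def2-TZVP//B3LYP-D3(BJ)/def2-SVP in the gas phase. On the height, the blind forecast of 38.0 kcal/mol for the barrier in electronic energy above the reactant at its lowest located minimum at ωB97M-V/def2-TZVP//B3LYP-D3(BJ)/def2-SVP in the gas phase lies 6.5 kcal/mol under the calculated value. The two sides of the step are separated by an 8.2 kcal/mol reaction energy in electronic energy between the separate, relaxed molecules of the two sides at ωB97M-V/def2-TZVP//B3LYP-D3(BJ)/def2-SVP in the gas phase. The blind forecast of -6.0 kcal/mol for the reaction energy in electronic energy between the separate, relaxed molecules of the two sides at ωB97M-V/def2-TZVP//B3LYP-D3(BJ)/def2-SVP in the gas phase lies 14.2 kcal/mol under the calculated value.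

That was one way of counting. Starting from the other zero, we write down a 44.2 kcal/mol barrier in electronic energy above the minimum at the reactant end of the path at ωB97M-V/def2-TZVP//B3LYP-D3(BJ)/def2-SVP in the gas phase.

Next we keep the geometries and change the level: the barrier in electronic energy above the reactant at its lowest located minimum in the gas phase, always with the saddle point and the minima on both sides as optimised at B3LYP-D3(BJ)/def2-SVP, comes to 37.2 kcal/mol at B3LYP-D3(BJ)/def2-SVP, 35.7 kcal/mol at B3LYP-D3(BJ)/6-31G(d), 46.7 kcal/mol at M06-2X/6-31G(d) and 44.5 kcal/mol at ωB97M-V/def2-TZVP. Against the geometry's own level, going from B3LYP-D3(BJ)/def2-SVP to B3LYP-D3(BJ)/6-31G(d)//B3LYP-D3(BJ)/def2-SVP, in electronic energy in the gas phase, lowers the barrier, counted from the reactant at its lowest located minimum, by 1.5 kcal/mol. With the other functional, going from B3LYP-D3(BJ)/def2-SVP to M06-2X/6-31G(d)//B3LYP-D3(BJ)/def2-SVP, in electronic energy in the gas phase, raises the barrier, counted from the reactant at its lowest located minimum, by 9.5 kcal/mol.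

The media come at the end. For acetonitrile, going from the gas phase to a conductor-like polarizable continuum model of acetonitrile at B3LYP-D3(BJ)/def2-SVP, in electronic energy, lowers the barrier, counted from the reactant at its lowest located minimum, by 2.1 kcal/mol, and going from the gas phase to the SMD (solvation model based on density) continuum model of acetonitrile at B3LYP-D3(BJ)/def2-SVP, in electronic energy, lowers the barrier, counted from the reactant at its lowest located minimum, by 1.4 kcal/mol. For toluene, going from the gas phase to a conductor-like polarizable continuum model of toluene at B3LYP-D3(BJ)/def2-SVP, in electronic energy, lowers the barrier, counted from the reactant at its lowest located minimum, by 1.1 kcal/mol. Finally, going from the gas phase to the SMD (solvation model based on density) continuum model of toluene at B3LYP-D3(BJ)/def2-SVP, in electronic energy, moves the barrier, counted from the reactant at its lowest located minimum, by 0.6 kcal/mol, which counts as about the same.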